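`CC[C:6](C(=O)OC)=[N+:9]=[N-:5].OC[C:4]#[CH:7]`

What sits on the reacting atoms? C6 carries an ethyl group and a methyl ester group, and it is bonded to N9 of the diazo unit, whose terminal nitrogen is N5. In the alkyne, C4 carries a hydroxymethyl group and C7 carries a hydrogen. The reaction as drawn is `CC[C:6](C(=O)OC)=[N+:9]=[N-:5].OC[C:4]#[CH:7]>>CC[C@@:6]1(C(=O)OC)[N:9]=[N:5][CH:7]=[C:4]1CO`.

As drawn, from left to right, this step is a 1,3-dipolar cycloaddition of a diazo compound to an alkyne.

Which bonds have to change? Two bonds form, C6-C4 and N5-C7. C6-N9 drops to a single bond. C4-C7, drawn triple on the left, is drawn double on the right. The product holds a five-membered ring of C6, N9, N5, C7 and C4, and the ethyl and ester groups both stay on C6. All of this is connectivity, and anyone can check it against the drawing. The drawing leaves the height of the barrier open.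

What has to be known before a barrier means anything? The level, the kind of energy and the starting point. Here the level is B3LYP-D3(BJ)/def2-SVP in the gas phase, energies are told in electronic energy and a barrier is measured from the separated molecules, save where something else is named. This is also the level at which the saddle point and the minima on both sides were optimised, and every other level in this text is a single point on those geometries.

That leaves open questions. How much of the number belongs to the level? Which way does each of the other levels shift it, and by how much? Each level has to be asked separately, and the shifts come ahead of the barriers themselves.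

Set against B3LYP-D3(BJ)/def2-SVP, M06-2X/6-31G(d)//B3LYP-D3(BJ)/def2-SVP raises the barrier, counted from the separated molecules, by 2.3 kcal/mol; both barriers are in electronic energy in the gas phase.

What does the next level do to the same saddle point?

Set against B3LYP-D3(BJ)/def2-SVP, PBE0-D3(BJ)/def2-SVP//B3LYP-D3(BJ)/def2-SVP moves the barrier, counted from the separated molecules, by 0.6 kcal/mol: the two values count as about the same; both barriers are in electronic energy in the gas phase.

And the remaining level?

Set against B3LYP-D3(BJ)/def2-SVP, ωB97X-D/def2-SVP//B3LYP-D3(BJ)/def2-SVP raises the barrier, counted from the separated molecules, by 3.3 kcal/mol; both barriers are in electronic energy in the gas phase.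

A shift leaves open where the barrier itself stands. What are the values, in the same order of levels? The barrier in electronic energy above the separated molecules in the gas phase, always with the saddle point and the minima on both sides as optimised at B3LYP-D3(BJ)/def2-SVP, comes to 12.4 kcal/mol at B3LYP-D3(BJ)/def2-SVP, 14.7 kcal/mol at M06-2X/6-31G(d), 11.8 kcal/mol at PBE0-D3(BJ)/def2-SVP and 15.7 kcal/mol at ωB97X-D/def2-SVP.

One question remains, and it concerns the two ends of the path instead of the saddle point. How far apart do the separate molecules of the two sides lie at each level? The calculation places the step at a reaction energy of -50.0 kcal/mol in electronic energy between the separate, relaxed molecules of the two sides at B3LYP-D3(BJ)/def2-SVP in the gas phase. Next comes a reaction energy of -55.2 kcal/mol in electronic energy between the separate, relaxed molecules of the two sides at M06-2X/6-31G(d)//B3LYP-D3(BJ)/def2-SVP in the gas phase. Then comes a reaction energy of -58.1 kcal/mol in electronic energy between the separate, relaxed molecules of the two sides at PBE0-D3(BJ)/def2-SVP//B3LYP-D3(BJ)/def2-SVP in the gas phase, and then a reaction energy of -55.9 kcal/mol in electronic energy between the separate, relaxed molecules of the two sides at ωB97X-D/def2-SVP//B3LYP-D3(BJ)/def2-SVP in the gas phase.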